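I start with what the forecaster saw: `n1c(c2c(c(=O)n1[C@H](CC)[C:6](=O)[O-:8])noc2C)-c1ccccc1.C(=C)[CH2:4][Br:3]>>c1ccc(-c2c3c(C)onc3c(=O)n(n2)[C@@H]([C:6]([O:8][CH2:4]C=C)=O)CC)cc1.[Br-:3]`. The forecaster pictured O8 attacking C4 from the back while bromide left from the opposite side. In kind, the step is a halide displacement at carbon by a carboxylate.

I read the drawn bonds for myself. O8 carries the charge on the carboxylate of the substrate. C4 is the carbon that bears bromine in the allyl bromide. O8-C4 forms and C4-Br3 breaks. I commit to that and move on to the forecaster's reasoning.

The forecaster reasoned that a bare carboxylate would be a strong nucleophile. Bromide should be a good leaving group. The forecaster thought the vinyl group would help by overlap with the partly vacant orbital at C4. It reasoned that C4 would be open to attack. Other factors should push the barrier up. The forecaster argued that the charge would be spread over two oxygens. It reasoned that the fused heterocycle would weaken the carboxylate further. Contacts with the allyl hydrogens would have to be partly given up. The forecaster concluded with one figure for the barrier.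

Then the two lengths. The forecaster expected a clearly exothermic step. It reasoned that a weakly basic bromide would leave and a strong ester bond would form. That should mean a fairly early transition state. The forecaster expected a stretched C4-Br3 and a long O8-C4 there.

I leave the forecast now and turn to the calculation. Behind the energies and coordinates stands the neural network potential OrbMol v2. The zero is the complex of both partners, with gas-phase electronic energy, unless noted.

I take the height of the barrier next. The computation shows a 13.7 kcal/mol barrier. The blind forecast of 12.0 kcal/mol for the barrier was 1.7 kcal/mol too low. The barrier belongs to one initial conformer.

Now the bonds, one item at a time. The charges and the Wiberg bond orders stem from GFN2-xTB. The transition state carries a bond order of 0.28 for O8-C4 in the transition state and a bond order of 0.50 for C4-Br3. The carboxylate group shows a bond order of 1.41 for C6-O8.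

I go to the carbon-bromine bond. The allyl bromide has C4-Br3 of length 1.98 Å at the path's reactant end. The transition state shows C4-Br3 at 2.45 Å in the transition state. The forecast of 2.32 Å for C4-Br3 turned out 0.13 Å too short.

One bond remains, the new carbon-oxygen bond. The ester has O8-C4 of length 1.45 Å at the path's product end. The transition state shows O8-C4 at 2.07 Å at the transition state. The guess of 2.07 Å for O8-C4 turned out right to the printed digit. The potential imitates ωB97M-V with def2-TZVPD.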